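`FC(F)(F)[C:2]([CH:3]=[C:1]=[O:7])=[O:6].C[Si](C)(C)[C:5]#[CH:9]>>C[Si](C)(C)[c:5]1[c:1](=[O:7])[cH:3][c:2](C(F)(F)F)[o:6][cH:9]1`

`C[C:2](=[O:6])[CH:3]=[C:1]=[O:7].C[Si](C)(C)[C:5]#[CH:9]>>C[Si](C)(C)[c:5]1[c:1](=[O:7])[cH:3][c:2](C)[o:6][cH:9]1`

The two reactions drawn here belong to one class: read from left to right, each is a [4+2] cycloaddition of an alpha-oxoketene with an alkyne to a 4H-pyran-4-one.

The two structures differ at a single position: the trifluoromethyl member has a trifluoromethyl group on C2, and the methyl member has a methyl group there. Everything else in the two drawings is shared. In both members, one reactant is an alpha-oxoketene: C2 is a ketone carbon, double-bonded to O6, and it is joined through C3, which bears one hydrogen, to the ketene carbon C1, which is double-bonded to O7. The other reactant is a terminal alkyne, with a trimethylsilyl group on C5 and a hydrogen on C9. Two bonds form, O6-C9 and C1-C5, and no bond is broken as drawn. Within the new ring, O6-C2 drops to a single bond, C2-C3 rises to a double bond and C3-C1 drops to a single bond, while C9-C5 goes from a triple bond to a double bond. O7 remains double-bonded to C1. The changed group stands on C2, an atom that forms no new bond to a partner; C2 is directly bonded to O6, which gains a bond, and C3 separates it from C1, the other atom that gains one. Each product is a six-membered ring containing one ring oxygen and a ring ketone, with the trimethylsilyl group on the carbon next to the ketone carbon.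

Every barrier below is computed at B3LYP-D3(BJ)/def2-SVP in the gas phase; either member's barrier starts from the separated molecules; the geometries come from B3LYP-D3(BJ)/def2-SVP for both kinds of energy, the harmonic frequencies from the same level; gaps of 1.0 kcal/mol or less are left uncalled; 298.15 K and 1 atm, ideal gas, are the conditions of the free energies; at the saddle point the two molecules move as one: of two molecules' translation and rotation only one molecule's is left, and the free energy counts that loss where the electronic energy does not.

The trifluoromethyl member's barrier stands at 9.3 kcal/mol and the methyl member's at 11.6 kcal/mol in electronic energy, a gap of 2.3 kcal/mol with the trifluoromethyl member as the lower.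

The barriers in free energy are 22.8 kcal/mol for the trifluoromethyl member and 24.9 kcal/mol for the methyl member, a gap of 2.1 kcal/mol with the trifluoromethyl member as the lower.

From electronic energy to free energy the trifluoromethyl member's barrier moves by +13.5 kcal/mol and the methyl member's by +13.3 kcal/mol; the gap, the methyl member's barrier less the trifluoromethyl member's, goes from +2.3 kcal/mol to +2.1 kcal/mol: a move of 0.2 kcal/mol.

Over 299 counted pairs, made of 216 reactions of this class, a single barrier moves by a median of 12.7 kcal/mol, the gap of a pair by a median of 0.5 kcal/mol, signs left aside; eight of ten gaps keep within 0.8 kcal/mol; 196 of the pairs have a gap that is called in electronic energy: in free energy the order is kept in 170 of these, turned round in none and too close to call in 26; this pair is among those counted.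

For a further pair of this class, the gap in electronic energy carries over to free energy as it is, within 0.8 kcal/mol in eight cases of ten; the barriers themselves move at least twice as far: 12.7 kcal/mol in the median against 0.5 kcal/mol; these numbers are on the change of the kind of energy alone, not on how true the harmonic treatment is.

With 0.2 kcal/mol, the move of this pair's gap lies within the 0.8 kcal/mol that eight of ten keep; the pair's order holds: the trifluoromethyl member has the lower barrier in electronic energy and in free energy.

How often such an estimate holds was counted on some computed cases of the class; for further cases it may hold less often.

Outside that comparison, on the same geometries, the more reliable ωB97M-V/def2-TZVP gives electronic barriers of 17.4 kcal/mol for the trifluoromethyl member and 20.0 kcal/mol for the methyl member.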